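`CC(C)(C)/[CH:2]=[CH:5]\[CH2:8][N:7]=[N+:9]=[N-:6]`

What does swapping the group on C2 do to this azide shift?

Let's begin with the one thing that differs between the two structures: the group on C2 is tert-butyl in one member and cyano in the other. Everything else is identical. The tert-butyl member reacts as `CC(C)(C)/[CH:2]=[CH:5]\[CH2:8][N:7]=[N+:9]=[N-:6]>>CC(C)(C)[C@H:2]([CH:5]=[CH2:8])[N:6]=[N+:9]=[N-:7]`, and the cyano member reacts as `N#C/[CH:2]=[CH:5]\[CH2:8][N:7]=[N+:9]=[N-:6]>>N#C[C@H:2]([CH:5]=[CH2:8])[N:6]=[N+:9]=[N-:7]`.

Read either drawing from left to right. The azide group is attached to C8 through N7, and it ends up attached to C2 through its other end, N6. N6-C2 forms and N7-C8 breaks in the same step, C5-C2 drops to a single bond, and C8-C5 rises to a double bond. The varied group therefore sits directly on an atom that gains a bond.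

That leaves three questions for us. How high is the barrier in each member? How far has each bond come at the transition state? Where does each step end?

We need a convention for the energies: barriers are counted from the reactant at its lowest located minimum; unless something else is named they are given in electronic energy, in the gas phase, at ωB97M-V/def2-TZVP//B3LYP-D3(BJ)/def2-SVP. In the calculation, going from the tert-butyl member to the cyano member raises the barrier in electronic energy above the reactant at its lowest located minimum at ωB97M-V/def2-TZVP//B3LYP-D3(BJ)/def2-SVP in the gas phase by 5.3 kcal/mol, from 26.4 kcal/mol to 31.7 kcal/mol.

Now let's look at the two transition states, and for that we need one definition: by bond order is meant the Wiberg bond order in the IAO basis, at B3LYP-D3(BJ)/def2-SVP. Start with the bond that reaches the atom carrying the group. How far has N6-C2 come in each member, and how evenly do the two bonds change? Here, the two members are about the same in the mean share of their change in bond order that the two forming and breaking bonds have made, the share of its change in bond order that N6-C2 has made and the synchronicity, all at the transition state.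

Next, take the bond that breaks at the other end of the chain. How far has N7-C8 come? In the calculation, N7-C8 stands at 61% of its change in bond order at the transition state of the tert-butyl member, and N7-C8 stands at 66% of its change in bond order at the transition state of the cyano member.

Which bond has come further within the tert-butyl member? We can say that N7-C8 is further along than N6-C2 at the transition state of the tert-butyl member. As for the position along the path, the transition state is central in both members.

Where does each step end? Compare the two sides of each reaction: the reaction energy in electronic energy between the separate, relaxed molecules of the two sides at ωB97M-V/def2-TZVP//B3LYP-D3(BJ)/def2-SVP in the gas phase for the cyano member, 4.8 kcal/mol, is higher than that for the tert-butyl member, -4.3 kcal/mol.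

Finally, look at the two barriers at the geometry's own level: the barrier in electronic energy above the reactant at its lowest located minimum at B3LYP-D3(BJ)/def2-SVP in the gas phase for the cyano member, 29.4 kcal/mol, is higher than that for the tert-butyl member, 24.3 kcal/mol.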